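`C[C:1]1=[C:7](c2ccco2)[N:6](C)[C:9](=[O:5])[C:4]1=[O:10]`

Look first at which groups sit on the reacting atoms. N6 carries a methyl group, C7 carries a furan ring, and C1 carries a methyl group too. C9 and C4 are two neighbouring carbonyl carbons, with O5 on C9 and O10 on C4. The reactant has a ring of five atoms. Walk round it and you pass N6, C7, C1, C4 and C9. Here is the reaction as drawn: `C[C:1]1=[C:7](c2ccco2)[N:6](C)[C:9](=[O:5])[C:4]1=[O:10]>>C[C:1](/[C:7](c1ccco1)=[N:6]/C)=[C:4]=[O:10].[C-:9]#[O+:5]`. As drawn, from left to right, this step is a loss of carbon monoxide from a pyrrole-2,3-dione to an imidoylketene.

What must change? N6-C9 breaks and C9-C4 breaks, so C9 leaves with O5 as carbon monoxide. In the open chain, N6-C7 rises to a double bond, C4-C1 rises to a double bond and C1-C7 drops to a single bond.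

What should all that cost? The forecaster reasoned that the barrier would come mainly from breaking those two bonds. The forecaster judged that the nitrogen lone pair would stiffen N6-C9 against cleavage. It expected only partial compensation from the new ketene and imine pi systems. It also expected no special stabilizing interaction for the departing carbon monoxide. The forecaster reasoned that the bonds broken should roughly balance the triple bond of carbon monoxide and the conjugation gained in the imidoylketene. It expected the step to be uphill in electronic energy.

So how high is the saddle point? Energies are given in electronic energy at ωB97M-V/def2-TZVP//B3LYP-D3(BJ)/def2-SVP in the gas phase, unless something else is named, and a barrier is counted from the reactant at its lowest located minimum. The calculation finds a barrier of 48.6 kcal/mol in electronic energy above the reactant at its lowest located minimum at ωB97M-V/def2-TZVP//B3LYP-D3(BJ)/def2-SVP in the gas phase. The blind forecast of 32.0 kcal/mol for the barrier in electronic energy above the reactant at its lowest located minimum at ωB97M-V/def2-TZVP//B3LYP-D3(BJ)/def2-SVP in the gas phase lies 16.6 kcal/mol under the calculated value.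

Now take the same saddle point through the other kinds of energy. Zero-point energy comes first, and you now have a barrier of 45.1 kcal/mol in electronic energy with zero-point energy above the reactant at its lowest located minimum at ωB97M-V/def2-TZVP//B3LYP-D3(BJ)/def2-SVP in the gas phase. The enthalpy of activation is the heat content of the saddle point minus that of the reactant, which puts thermal motion and the zero-point term on top of the electronic difference. For this step you read a barrier of 45.8 kcal/mol in enthalpy above the reactant at its lowest located minimum at ωB97M-V/def2-TZVP//B3LYP-D3(BJ)/def2-SVP in the gas phase. Free energy is next, and the harmonic treatment yields a barrier of 45.1 kcal/mol in free energy (harmonic, 1 atm) above the reactant at its lowest located minimum at ωB97M-V/def2-TZVP//B3LYP-D3(BJ)/def2-SVP in the gas phase. Treat the low modes after Grimme and you have a barrier of 44.8 kcal/mol in free energy (low modes after Grimme, 1 atm) above the reactant at its lowest located minimum at ωB97M-V/def2-TZVP//B3LYP-D3(BJ)/def2-SVP in the gas phase. What about the standard state? The harmonic treatment gives a barrier of 45.1 kcal/mol in free energy (harmonic, 1 M) above the reactant at its lowest located minimum at ωB97M-V/def2-TZVP//B3LYP-D3(BJ)/def2-SVP in the gas phase. The Grimme treatment gives a barrier of 44.8 kcal/mol in free energy (low modes after Grimme, 1 M) above the reactant at its lowest located minimum at ωB97M-V/def2-TZVP//B3LYP-D3(BJ)/def2-SVP in the gas phase.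

Where does the step lead? The path ends with a reaction energy in electronic energy between the minima at the two ends of the path at ωB97M-V/def2-TZVP//B3LYP-D3(BJ)/def2-SVP in the gas phase that comes to 33.1 kcal/mol. It also shows a reaction energy in electronic energy between the minima at the two ends of the path at B3LYP-D3(BJ)/def2-SVP in the gas phase that comes to 43.8 kcal/mol. The step has a reaction energy in electronic energy between the separate, relaxed molecules of the two sides at ωB97M-V/def2-TZVP//B3LYP-D3(BJ)/def2-SVP in the gas phase that comes to 33.0 kcal/mol. The blind forecast of 8.0 kcal/mol for the reaction energy in electronic energy between the separate, relaxed molecules of the two sides at ωB97M-V/def2-TZVP//B3LYP-D3(BJ)/def2-SVP in the gas phase lies 25.0 kcal/mol under the calculated value.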